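Notes to self on the nitrone plus acrylamide ring closure. The forecaster could see the drawn structures, the list of bonds that change, the level and the medium. It could see no energy, no length and no bond order from the calculation, so everything it said had to come from the drawings.

What the drawings give: partner A is `[CH2:2]=[N+:4]([O-:1])CC(=O)OC`, which bears O1, C2 and N4, and partner B is `[CH2:3]=[CH:9]C(N)=O`, which bears C3 and C9. In partner A the oxygen O1 carries a formal negative charge, N4 a formal positive charge, and C2 is a methylene end joined to N4 by a double bond. N4 also carries a methylene group that leads to a methyl ester. In partner B the alkene runs from the unsubstituted end C3 to C9, and C9 bears the primary amide group. Two bonds form: C2-C3 forms and O1-C9 forms. The product `COC(=O)C[N:4]1[CH2:2][CH2:3][C@@H:9](C(N)=O)[O:1]1` is a saturated five-membered ring, and the amide group sits on the ring carbon next to the ring oxygen. C2-N4 drops to a single bond, and C3-C9 drops to a single bond. The reacting atoms make a ring of five atoms at the saddle point, and the shape is exo, with the amide carbonyl group s-cis to the reacting alkene.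

Now the forecast. The forecaster reasoned that the carbon end of partner A would be open, and mistook that carbon for the nucleophilic end, which in a nitrone is the oxygen. It reasoned that the amide group would make the alkene the acceptor, and that the unsubstituted alkene end would be its most electrophilic carbon. From this pairing the forecaster expected the carbon-carbon contact to be the tighter of the two at the saddle point. The oxygen contact should be the longer one, the forecaster argued, since oxygen would engage later and since the carbon it attacks is substituted. On position, the forecaster reasoned that swapping two pi bonds for two sigma bonds should release a lot of energy, so that the saddle point should come early with both new bonds still long against the product. For the barrier, the forecaster assumed an unencumbered dipole and an activated alkene, and it reasoned that the complex of the two partners would lie somewhat below the separated molecules.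

On to the calculation, geometry before energy. For the carbon-carbon contact the optimised saddle point has C2-C3 at 2.08 Å at the transition state. The forecast of 2.18 Å for C2-C3 is 0.10 Å longer than the calculated value and counts as a hit. For reference, the finished ring shows C2-C3 at 1.53 Å at the product end of the path. The oxygen contact comes next, and the same saddle-point structure has O1-C9 at 2.26 Å at the transition state. On this second length, the forecast of 2.42 Å for O1-C9 is 0.16 Å longer than the calculated value. The ring itself ends with O1-C9 at 1.44 Å at the product end of the path.

How far have the bonds come at that point? A convention is needed for that question: the bond orders are of Wiberg's kind, in the IAO basis and the charges are IAO charges, at B3LYP-D3(BJ)/def2-SVP. In these terms, C2-C3 has covered 43% of the way to its product bond order at the transition state, and O1-C9 has covered 28% of the way to its product bond order. Averaged, on average the two forming bonds stand at 35% of their change in bond order. Concerning the place of the saddle point on the path, the blind forecast that the transition state would be early holds: this is an early transition state. Also worth keeping: along the path the bonds change in one stage, and the saddle point carries a single imaginary frequency of 365i cm-1.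

Charge flow between the molecules is the next thing I wanted on paper. By the fragment charges, partner A has given up 0.04 e of charge at the transition state.

Energies close these notes, and they need their convention stated once: what follows is electronic energy at ωB97M-V/def2-TZVP on geometries from B3LYP-D3(BJ)/def2-SVP in the gas phase wherever nothing else is named, with each barrier counted from the complex of the two partners. The cost of bending each molecule into shape is split like this: the electronic distortion energy of partner B at B3LYP-D3(BJ)/def2-SVP in the gas phase, 7.1 kcal/mol, is smaller than that of partner A, 13.6 kcal/mol. Against that cost stands an electronic interaction energy of -20.8 kcal/mol between the two distorted partners at the transition state at B3LYP-D3(BJ)/def2-SVP in the gas phase. Across the whole path the computed energies yield a -33.6 kcal/mol reaction energy in electronic energy between the minima at the two ends of the path at ωB97M-V/def2-TZVP//B3LYP-D3(BJ)/def2-SVP in the gas phase. Also in my notes is a barrier in electronic energy above the separated molecules at B3LYP-D3(BJ)/def2-SVP in the gas phase that comes to -0.2 kcal/mol. The climb I actually want to remember is a barrier in electronic energy above the complex of the two partners at ωB97M-V/def2-TZVP//B3LYP-D3(BJ)/def2-SVP in the gas phase that comes to 11.9 kcal/mol. As to that height, the blind forecast of 13.5 kcal/mol for the barrier in electronic energy above the complex of the two partners at ωB97M-V/def2-TZVP//B3LYP-D3(BJ)/def2-SVP in the gas phase lies 1.6 kcal/mol over the calculated value and counts as a hit.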